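`COC(=O)[C:3]1=[C:9](c2cccc(F)c2)[C@H:5]2O[C@@H:2]1[CH:8]=[CH:1]2`

C3 carries the methyl ester group and C9 the fluorophenyl group, and a double bond joins these two carbons in `COC(=O)[C:3]1=[C:9](c2cccc(F)c2)[C@H:5]2O[C@@H:2]1[CH:8]=[CH:1]2`. Next to them stand C2 and C5, each with one hydrogen. C2 is bonded to C3, C5 is bonded to C9, and a single oxygen bridges C2 and C5. A second route also links these two bridgehead carbons: C5 is bonded to C1, C2 is bonded to C8, and a double bond joins C1 and C8.

What rings does this skeleton hold? C2, C3, C9, C5 and the oxygen make up one five-membered ring. C2, C8, C1, C5 and the oxygen make up a second five-membered ring. The six carbons C2, C3, C9, C5, C1 and C8 make up a six-membered ring, and the oxygen spans it.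

What does the step do to this skeleton? The reaction as drawn is `COC(=O)[C:3]1=[C:9](c2cccc(F)c2)[C@H:5]2O[C@@H:2]1[CH:8]=[CH:1]2>>COC(=O)[C:3]#[C:9]c1cccc(F)c1.o1[cH:5][cH:1][cH:8][cH:2]1`. One molecule gives two, the alkyne `COC(=O)[C:3]#[C:9]c1cccc(F)c1` and furan `[cH:8]1[cH:1][cH:5]o[cH:2]1`. C5-C9 breaks and C2-C3 breaks, and these are the only two links between the pieces.

What becomes of the atoms left behind? The pair C3 and C9 leaves with its ester and fluorophenyl groups, and C3-C9 rises to a triple bond. On the other side the oxygen stays bonded to C2 and C5, so the ring of C2, C8, C1, C5 and oxygen remains as furan. In that ring C5-C1 rises to a double bond, C8-C2 rises to a double bond, and C1-C8 drops to a single bond. Every bond in the two products already joined the same two atoms in the reactant, so the step makes no new connection.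

How high is the barrier to this fragmentation?

No structure was relaxed in a solvent: each number there rests on single points at the gas-phase geometries and is set against the gas phase; energies are electronic, at B3LYP-D3(BJ)/def2-SVP, the barrier counted from the minimum at the reactant end of the path; 0.5 kcal/mol or less counts as about the same. The calculation finds a barrier of 35.7 kcal/mol in the gas phase.

In acetonitrile the conductor-like model raises the barrier by 0.2 kcal/mol and SMD raises it by 0.8 kcal/mol: the first counts as about the same as in the gas phase. In toluene the conductor-like model raises the barrier by 0.1 kcal/mol and SMD raises it by 0.7 kcal/mol: the first counts as about the same as in the gas phase. In the conductor-like model the barrier comes out about the same in acetonitrile and in toluene: 0.1 kcal/mol apart.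

Charges are IAO charges. The labelled atoms are C1, C2, C3, C5, C8 and C9, the six carbons of the six-membered ring as drawn, where C5-C9 and C2-C3 break, C3-C9 rises to a triple bond, C5-C1 and C8-C2 rise to double bonds, and C1-C8 drops to a single bond. The labelled atoms bear about as much charge, whatever its sign, at the transition state as at the reactant end of the path. Take 100 steps computed alike whose labelled atoms bear about as much charge, signs aside, at the transition state: acetonitrile in the conductor-like model lowers the barrier in 51 of them, leaves it about the same in 33 and raises it in 16; this step is among the 33 with about the same barrier; in SMD acetonitrile raises this step's barrier.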